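`Br[C:1]([CH:8]=[CH2:4])=[CH2:6].CNC(=O)[CH:7]=[CH2:9]`

The bonds of this step change inside a ring of six atoms, C4, C8, C1, C6, C9 and C7, and the reaction as drawn is `Br[C:1]([CH:8]=[CH2:4])=[CH2:6].CNC(=O)[CH:7]=[CH2:9]>>CNC(=O)[C@@H:7]1[CH2:4][CH:8]=[C:1](Br)[CH2:6][CH2:9]1`. As drawn, from left to right, this step is a Diels-Alder reaction.

On the left, `[CH2:4]=[CH:8][C:1](=[CH2:6])Br` carries its bromine on C1; C1 also holds the methylene end C6 and is joined to C8, which holds the methylene end C4. The other molecule, `[CH2:9]=[CH:7]C(=O)NC`, has its methylamide group on C7, with the methylene end C9 at the other end of its double bond. Reading across to the product, C4-C7 forms and C6-C9 forms. C8-C1 rises to a double bond. C4-C8 drops to a single bond, C1-C6 drops to a single bond, and C7-C9 drops to a single bond. In the calculation the transition state is exo, with the amide carbonyl group s-cis to the C7-C9 double bond.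

Before a barrier goes into my notebook, I want to pin it down. How high is it for this step? Counted from which starting point, and in which kind of energy? How far does the figure move when the structures stay put and only the method behind the energy changes?

Barriers are counted from the separated molecules; unless something else is named they are given in electronic energy, in the gas phase, at ωB97M-V/def2-TZVP//B3LYP-D3(BJ)/def2-SVP. For this step the calculation gives a 16.3 kcal/mol barrier in electronic energy above the separated molecules at ωB97M-V/def2-TZVP//B3LYP-D3(BJ)/def2-SVP in the gas phase.

That is one figure for the notebook. For the next comparison the structures stay as they are, and only the method changes. On the geometries optimised at B3LYP-D3(BJ)/def2-SVP, the saddle point's and those of the minima on both sides, the barrier in electronic energy above the separated molecules in the gas phase comes to 9.7 kcal/mol at B3LYP-D3(BJ)/def2-SVP, 17.7 kcal/mol at B3LYP/6-31G(d), 11.7 kcal/mol at M06-2X/6-31G(d), 13.5 kcal/mol at ωB97X-D/def2-SVP and 16.3 kcal/mol at ωB97M-V/def2-TZVP. Now each method in turn, read against the one that produced the geometries. Going from B3LYP-D3(BJ)/def2-SVP to B3LYP/6-31G(d)//B3LYP-D3(BJ)/def2-SVP, in electronic energy in the gas phase, raises the barrier, counted from the separated molecules, by 8.0 kcal/mol. Next, going from B3LYP-D3(BJ)/def2-SVP to M06-2X/6-31G(d)//B3LYP-D3(BJ)/def2-SVP, in electronic energy in the gas phase, raises the barrier, counted from the separated molecules, by 2.0 kcal/mol. Then, going from B3LYP-D3(BJ)/def2-SVP to ωB97X-D/def2-SVP//B3LYP-D3(BJ)/def2-SVP, in electronic energy in the gas phase, raises the barrier, counted from the separated molecules, by 3.7 kcal/mol.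

Where does the step lead? The ring closes to `CNC(=O)[C@@H:7]1[CH2:4][CH:8]=[C:1](Br)[CH2:6][CH2:9]1`, with six carbons in the ring as drawn, the bromine on C1 and the methylamide group on C7. For the whole step, the calculation has a reaction energy in electronic energy between the minima at the two ends of the path at ωB97M-V/def2-TZVP//B3LYP-D3(BJ)/def2-SVP in the gas phase that comes to -40.1 kcal/mol. Alongside it comes a reaction energy in electronic energy between the minima at the two ends of the path at B3LYP-D3(BJ)/def2-SVP in the gas phase that comes to -38.1 kcal/mol.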